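In `c12ncc(cc1c1c([nH]2)C[N:3](CCC[CH2:1][Br:2])[C@H](C(OC)=O)C1)C>>C([C@H]1[N+:3]2(Cc3c(c4c(ncc(C)c4)[nH]3)C1)CCC[CH2:1]2)(=O)OC.[Br-:2]`, the nitrogen N3 bears three carbons: a ring methylene group, the ring carbon that carries the methyl ester, and a chain of four carbons. At the other terminus of that chain, C1 bears two hydrogens and Br2, and three methylene groups separate C1 from N3. What happens here is a displacement of bromide by an amine of the same chain, which closes a ring. Two bonds change: N3-C1 forms and C1-Br2 breaks. The product holds a new five-membered ring. Its nitrogen is bonded to four carbons and formally positive, and bromide stands apart as an anion.

Two questions about the saddle point come from this drawing. How long are the two changing bonds there, and what is the bonding across each? In the computed structures, the carbon-bromine bond appears as C1-Br2 at 1.95 Å at the reactant end. The saddle point has lengths of 1.98 Å for N3-C1 and 2.56 Å for C1-Br2 at the saddle. The optimised structures also give an N3-C1 separation of 1.52 Å in the path's last minimum.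

Lengths are one measure, and bond orders are a second. Here, Wiberg bond orders were computed with GFN2-xTB. The saddle point carries a bond order of 0.37 for N3-C1 in the transition state, beside a bond order of 0.50 for C1-Br2.

What remains is the energy: how large is the barrier, and where does the step finish? For these two quantities, the scale is gas-phase free energy (low modes after Grimme, 1 atm and 298 K), from the minimum on the reactant side, if nothing else is said. Both geometries and energies rest on OrbMol v2 (a neural network potential). The calculation returns a barrier that comes to 28.0 kcal/mol. For the step as a whole, the computed result is a reaction energy that comes to 2.6 kcal/mol between the minima at either end, where the products stay together as an ion pair. The path was followed from a single starting conformer. The potential stands in for ωB97M-V in def2-TZVPD. The uphill reaction energy belongs to the gas phase. A polar solvent stabilises the ammonium and bromide ions, and there such a ring closure runs downhill.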